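`CN(C)C(=O)c1ccc(-[c:6]2[n:9][n:4][n:3](C)[n:1]2)o1`

I read the drawing before any number. The tetrazole is a five-membered ring of one carbon and four nitrogens, with a furan on its carbon and a methyl group on one nitrogen. The furan carries a dimethylamide group on its other carbon next to the ring oxygen. In the labels, the furan is joined to C6, whose ring neighbours are N1 and N9. The methyl group stands on N3, whose ring neighbours are N1 and N4. N1 therefore lies between the two substituted ring atoms, and N4 and N9 carry nothing beyond the ring.

The step as drawn is `CN(C)C(=O)c1ccc(-[c:6]2[n:9][n:4][n:3](C)[n:1]2)o1>>CN(C)C(=O)c1ccc([C:6]#[N+:1][N-:3]C)o1.[N:9]#[N:4]`.

The step drawn here, read from left to right, is a loss of dinitrogen from a 2,5-disubstituted tetrazole to a nitrile imine.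

Two bonds break, C6-N9 and N3-N4, and that frees N4 and N9 as a molecule of dinitrogen, drawn with a triple bond between them. In the other product, C6 is drawn triple-bonded to N1, with a plus charge on N1 and a minus charge on N3, which keeps its methyl group. The furan and the amide are drawn alike on both sides.

I have three questions for a calculation on this. How high is the barrier? When someone quotes that barrier, how much does the number depend on the method and the medium behind it? And where does the step end in energy?

The level is ωB97M-V/def2-TZVP//B3LYP-D3(BJ)/def2-SVP in the gas phase and the energies are given in electronic energy, unless something else is named; a barrier is counted from the minimum at the reactant end of the path.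

For the loss of dinitrogen, the calculation finds a 52.0 kcal/mol barrier in electronic energy above the minimum at the reactant end of the path at ωB97M-V/def2-TZVP//B3LYP-D3(BJ)/def2-SVP in the gas phase.

What happens when the structures stay put and only the energy method changes? Keeping the structures of the saddle point and of the minima on both sides as B3LYP-D3(BJ)/def2-SVP gave them, the barrier in electronic energy above the minimum at the reactant end of the path in the gas phase is 44.0 kcal/mol at B3LYP-D3(BJ)/def2-SVP, 52.7 kcal/mol at M06-2X/6-31G(d), 53.0 kcal/mol at PBE0-D3(BJ)/def2-SVP and 52.0 kcal/mol at ωB97M-V/def2-TZVP.

Two of those gaps I want spelled out. In electronic energy in the gas phase, the change from B3LYP-D3(BJ)/def2-SVP to M06-2X/6-31G(d)//B3LYP-D3(BJ)/def2-SVP raises the barrier, counted from the minimum at the reactant end of the path, by 8.7 kcal/mol. In electronic energy in the gas phase, the change from B3LYP-D3(BJ)/def2-SVP to PBE0-D3(BJ)/def2-SVP//B3LYP-D3(BJ)/def2-SVP raises the barrier, counted from the minimum at the reactant end of the path, by 9.0 kcal/mol.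

Last comes the solvent, the thing I choose myself when I set up a reaction. To begin with, going from the gas phase to a conductor-like polarizable continuum model of toluene at B3LYP-D3(BJ)/def2-SVP, in electronic energy, raises the barrier, counted from the minimum at the reactant end of the path, by 2.0 kcal/mol. Next, going from the gas phase to the SMD (solvation model based on density) continuum model of toluene at B3LYP-D3(BJ)/def2-SVP, in electronic energy, raises the barrier, counted from the minimum at the reactant end of the path, by 2.8 kcal/mol. Then, going from the gas phase to a conductor-like polarizable continuum model of acetonitrile at B3LYP-D3(BJ)/def2-SVP, in electronic energy, raises the barrier, counted from the minimum at the reactant end of the path, by 3.6 kcal/mol. And finally, going from the gas phase to the SMD (solvation model based on density) continuum model of acetonitrile at B3LYP-D3(BJ)/def2-SVP, in electronic energy, raises the barrier, counted from the minimum at the reactant end of the path, by 4.7 kcal/mol.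

That leaves the far end of the path, with the two products formed. The step shows a reaction energy of 22.0 kcal/mol in electronic energy between the minima at the two ends of the path at B3LYP-D3(BJ)/def2-SVP in the gas phase. The step also shows a reaction energy of 23.9 kcal/mol in electronic energy between the minima at the two ends of the path at ωB97M-V/def2-TZVP//B3LYP-D3(BJ)/def2-SVP in the gas phase.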